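`[CH2:5]=[NH+:7][CH2-:3].COc1ccc([C:4]#[CH:2])cc1>>COc1ccc([C:4]2=[CH:2][CH2:5][NH:7][CH2:3]2)cc1`

`[CH2:5]=[NH+:7][CH2-:3].C1CC1[C:4]#[CH:2]>>C1CC1[C:4]1=[CH:2][CH2:5][NH:7][CH2:3]1`

Taken from left to right as drawn, each of the two reactions is a 1,3-dipolar cycloaddition of an azomethine ylide to an alkyne.

Both members start from the same ylide, a three-atom chain of C5, N7 and C3, with C5 double-bonded to N7, a positive charge on N7 and a negative charge on C3. Its partner on the left-hand side is in each case a terminal alkyne, with a triple bond between C4 and C2 and a hydrogen on C2. So two molecules go in, and one comes out. The right-hand side of each reaction is a five-membered ring of C4, C2, C5, N7 and C3, and it carries no formal charges. Two new bonds close that ring: C5-C2 forms, and C3-C4 forms. No bond is lost outright. C5-N7 drops to a single bond, and C2-C4 goes from a triple bond to a double bond, now inside the ring. The one thing that changes from member to member is the group on C4: the 4-methoxyphenyl member has a 4-methoxyphenyl group there, the cyclopropyl member a cyclopropyl group. On both sides of both reactions that group sits directly on C4, an atom that gains a new bond.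

Either member's reaction energy is a difference between the separate, relaxed molecules of the two sides: right-hand side less left-hand side; reaction energies are ranked with their signs, the more negative being the lower, and not ranked at 1.0 kcal/mol or less apart; only the medium changes; the reaction energies stay electronic and at B3LYP-D3(BJ)/def2-SVP; the four numbers rest on the structures optimised in the gas phase.

In the gas phase the 4-methoxyphenyl member shows a reaction energy of -82.8 kcal/mol, the cyclopropyl member one of -82.3 kcal/mol; neither is named as the lower, since 0.5 kcal/mol is too close to call.

The 4-methoxyphenyl member has a reaction energy of -79.8 kcal/mol in a conductor-like polarizable continuum model of acetonitrile, the cyclopropyl member one of -78.4 kcal/mol, so that the 4-methoxyphenyl member lies 1.4 kcal/mol lower.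

On paper, the cyclopropyl member's reaction forwards and the 4-methoxyphenyl member's backwards add up to an exchange, whose energy is the cyclopropyl member's reaction energy less the 4-methoxyphenyl member's.

Putting the conductor-like model of acetonitrile in place of the gas phase shifts the 4-methoxyphenyl member's reaction energy by +3.0 kcal/mol and the cyclopropyl member's by +3.9 kcal/mol; the difference between the two changes by 0.9 kcal/mol, from +0.5 kcal/mol to +1.4 kcal/mol.

From 374 reactions of this class 545 pairs were formed and counted: one reaction energy shifts by 4.2 kcal/mol and a pair's difference by 0.8 kcal/mol (median sizes); in eight pairs out of ten the difference changes by 1.5 kcal/mol at most; a lower member is named in the gas phase in 468 pairs; in the conductor-like model of acetonitrile that member stays lower in 444, gives way in none, and the call is too close in 24; the pairs counted for the class include this pair.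

On a further pair from this class, carry the difference in the gas phase over unchanged; eight times out of ten the difference in the conductor-like model of acetonitrile lies within 1.5 kcal/mol of that; the ranking is kept in 444 of 468 ranked pairs; a difference changes by 0.8 kcal/mol in the median, a reaction energy on its own shifts by 4.2 kcal/mol: at least twice as much; what is measured is the change of medium, not the error of the continuum model.

Carried over unchanged, this pair's difference would be off by 0.9 kcal/mol, within the 1.5 kcal/mol allowed; and a ranking is possible in the conductor-like model of acetonitrile (the 4-methoxyphenyl member lower) but not in the gas phase.

How often such an estimate holds was counted on some computed cases of the class; for further cases it may hold less often.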